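The bonds that have to be made and broken stand between the labelled atoms of `COC(OC)/C(C)=[C:2]1\[CH2:8][C:4](=O)[O:5]1>>COC(OC)C(C)=[C:2]=[O:5].O=[C:4]=[CH2:8]`. The step drawn here, read from left to right, is a [2+2] cycloreversion of a 4-alkylidene beta-lactone to two ketenes.

Which bonds change? C8-C2 breaks, and C4-O5 breaks. No bond forms between atoms that were apart. O5-C2 rises to a double bond, and C8-C4 rises to a double bond.

What does the reactant hold at these atoms? Its four-membered ring runs from C2 through C8 and C4 to O5 and back to C2. C8 is a methylene carbon with two hydrogens. C4 carries the carbonyl oxygen of the lactone. C2 has a double bond to a carbon outside the ring, and that carbon bears a methyl group and a dimethoxymethyl group.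

Where do the labelled atoms end up? In `COC(OC)C(C)=[C:2]=[O:5]`, C2 stands between O5 and the carbon with the methyl and dimethoxymethyl groups. The other product, `[CH2:8]=[C:4]=O`, is ketene itself, with C4 between its oxygen and C8.

A solvent model enters by single points alone, on the geometries optimised in the gas phase; the zero of every barrier is the reactant at its lowest located minimum; the barriers told here are electronic energies, all at B3LYP-D3(BJ)/def2-SVP. This step's barrier stands at 45.2 kcal/mol in the gas phase and at 42.9 kcal/mol in a conductor-like polarizable continuum model of acetonitrile, and the shift is -2.3 kcal/mol. Across the 55 steps counted in this class, the median shift of the barrier is -4.7 kcal/mol; eight of ten lie between -7.1 kcal/mol and -2.9 kcal/mol; this step belongs to those counted and lies above that span. Where a further step of this class comes in, take 4.7 kcal/mol off its barrier in the gas phase to estimate the one in the conductor-like model of acetonitrile; the margin that goes with the estimate is 2.4 kcal/mol, the farthest that the span runs from its median; the margin speaks of the shift alone and leaves open whether the continuum model is right; the margin of this class is larger than half of its median shift (2.4 kcal/mol against 4.7 kcal/mol): in eight of ten counted steps the barrier shifts the same way, by -7.1 kcal/mol at one end and -2.9 kcal/mol at the other. With this step's own numbers the rule reads 45.2 kcal/mol less 4.7 kcal/mol, or 40.5 kcal/mol; computed in the conductor-like model of acetonitrile, the barrier is 42.9 kcal/mol; the gap, 2.4 kcal/mol, lies inside the margin; without the 4.7 kcal/mol of the rule the gap is 2.3 kcal/mol, the smaller of the two: here the 4.7 kcal/mol takes the estimate further off; a step past the span's end nearer the median may still be inside the margin, which goes by the longer side.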